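The nitrile sulfide `C[C:1]#[N+:4][S-:9]` has its reacting part in a chain of three atoms: C1, N4 and S9. C1 carries a methyl group and is joined to N4 by a triple bond as drawn. N4 bears a formal positive charge, and S9, at the end of the chain, bears a formal negative charge and carries no other substituent. The aldehyde `FC(F)(F)Oc1cccc([CH:2]=[O:3])c1` has its reacting atoms in a formyl group: C2 bears one hydrogen and a double bond to O3, and it sits directly on a benzene ring. That ring holds a trifluoromethoxy group in the meta position relative to C2. The three fluorine atoms of this group sit on one carbon, which is joined to the ring through an oxygen atom, and no bond within the group changes as drawn.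

The step as drawn joins the two molecules: `C[C:1]#[N+:4][S-:9].FC(F)(F)Oc1cccc([CH:2]=[O:3])c1>>C[C:1]1=[N:4][S:9][O:3][C@@H:2]1c1cccc(OC(F)(F)F)c1`. As drawn, from left to right, this step is a 1,3-dipolar cycloaddition of a nitrile sulfide to a carbonyl group. This way round is computed here as a rival to the other one; whether partners of these two kinds take it in an experiment is not said here.

The drawn product `C[C:1]1=[N:4][S:9][O:3][C@@H:2]1c1cccc(OC(F)(F)F)c1` holds a five-membered ring. In that ring, C1 keeps its methyl group, C2 keeps its hydrogen and its aryl group and becomes a stereocentre, and S9 is bonded to N4 and O3. Neither N4 nor S9 bears a formal charge in the product. Two bonds form, C1-C2 and S9-O3. C2-O3 drops to a single bond. C1-N4, drawn triple in the nitrile sulfide, is drawn double in the ring.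

Barriers are counted from the complex of the two partners; unless something else is named they are given in electronic energy, in the gas phase, at B3LYP-D3(BJ)/def2-SVP. Bond orders are Wiberg bond orders in the IAO basis and charges are IAO charges. Three things remain open: where on the path the transition state lies, how high it stands, and how far the forming bonds have come there. The path runs in one stage.

Attention goes to C1 and C2, and to S9 and O3: 2% into the stretch of the path in which the bonds change, the electronic energy at B3LYP-D3(BJ)/def2-SVP in the gas phase stands at 7.6 kcal/mol above the complex of the two partners; C1-C2 is 2.65 Å long (bond order 0.05), S9-O3 is 2.79 Å long (0.05).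

Where does the transition state lie? The transition state lies at 54% of the stretch of the path in which the bonds change. C1-C2 and S9-O3 are again the bonds to look at: 54% into the stretch of the path in which the bonds change, the electronic energy at B3LYP-D3(BJ)/def2-SVP in the gas phase stands at 20.9 kcal/mol above the complex of the two partners; C1-C2 is 1.96 Å long (bond order 0.46), S9-O3 is 2.38 Å long (0.31).

How high is the climb to the transition state? The calculation gives a 20.9 kcal/mol barrier in electronic energy above the complex of the two partners at B3LYP-D3(BJ)/def2-SVP in the gas phase. Beside it stands a 23.1 kcal/mol barrier in electronic energy above the complex of the two partners at ωB97M-V/def2-TZVP//B3LYP-D3(BJ)/def2-SVP in the gas phase.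

How much of their change in bond order have C1-C2 and S9-O3 made at the transition state? The two forming bonds have made 43% of their change in bond order at the transition state, on average: by that measure (under 40% early, over 60% late) it is central; where it lies on the way, in per cent of the stretch, is another measure.

At 54% of the stretch of the path in which the bonds change the path is not yet at its end: the energy there lies 24.1 kcal/mol above the minimum at the product end of the path. The step has a reaction energy in electronic energy between the minima at the two ends of the path at B3LYP-D3(BJ)/def2-SVP in the gas phase that comes to -3.2 kcal/mol. This step's reaction energy is better taken from ωB97M-V/def2-TZVP, which on the same geometries gives -16.2 kcal/mol.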